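`C[C:8](O)([C-:4]=[NH2+:3])[C:9](N)=O`

Two bonds carry this step: C9-C4 forms and C9-C8 breaks. In the starting structure `C[C:8](O)([C-:4]=[NH2+:3])[C:9](N)=O`, C8 holds a methyl group, a hydroxyl group, the amide carbon C9 and the carbon C4, which bears a formal negative charge and is doubly bonded to the positively charged nitrogen N3. In the product `C/[C:8](O)=[C:4](/[C:9](N)=O)[NH2:3]`, the amide group stands on C4.

What happens to the rest of the skeleton? As drawn, C4-N3 drops to a single bond and C4-C8 rises to a double bond. Both formal charges are gone in the product, and N3 has become a plain amino group next to the amide.

What does the saddle point look like? The amide carbon moves from one carbon to its direct neighbour, so C9, C8 and C4 are the reacting atoms, and at the saddle point they form a ring of three atoms. The saddle point and the minima on both sides of it were optimised at B3LYP-D3(BJ)/def2-SVP in the gas phase.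

How high does the molecule have to climb for this shift? An energy needs a convention, and here it is this: unless something else is named, an energy here is an electronic energy at B3LYP-D3(BJ)/def2-SVP in the gas phase, and a barrier is counted from the minimum at the reactant end of the path. At the level of the geometries the calculation gives a barrier in electronic energy above the minimum at the reactant end of the path at B3LYP-D3(BJ)/def2-SVP in the gas phase that comes to 31.4 kcal/mol. For the way from one minimum to the other it gives a reaction energy in electronic energy between the minima at the two ends of the path at B3LYP-D3(BJ)/def2-SVP in the gas phase that comes to -29.7 kcal/mol.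

How much do these numbers move when the level changes and the geometries stay? The nearest level by name comes next, and for the climb the calculation gives a barrier in electronic energy above the minimum at the reactant end of the path at B3LYP/def2-SVP//B3LYP-D3(BJ)/def2-SVP in the gas phase that comes to 31.3 kcal/mol. In the comparison, set against B3LYP-D3(BJ)/def2-SVP, B3LYP/def2-SVP//B3LYP-D3(BJ)/def2-SVP moves the barrier, counted from the minimum at the reactant end of the path, by 0.2 kcal/mol, which counts as about the same, both in electronic energy in the gas phase. Between the two ends of the path the calculation gives a reaction energy in electronic energy between the minima at the two ends of the path at B3LYP/def2-SVP//B3LYP-D3(BJ)/def2-SVP in the gas phase that comes to -30.5 kcal/mol.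

What does the next level by name give? The calculation finds a barrier in electronic energy above the minimum at the reactant end of the path at M06-2X/def2-TZVP//B3LYP-D3(BJ)/def2-SVP in the gas phase that comes to 33.0 kcal/mol. As for the shift, set against B3LYP-D3(BJ)/def2-SVP, M06-2X/def2-TZVP//B3LYP-D3(BJ)/def2-SVP raises the barrier, counted from the minimum at the reactant end of the path, by 1.5 kcal/mol, both in electronic energy in the gas phase. Its companion number is a reaction energy in electronic energy between the minima at the two ends of the path at M06-2X/def2-TZVP//B3LYP-D3(BJ)/def2-SVP in the gas phase that comes to -27.8 kcal/mol.

One level is left. What does it give for the two ends of the path, and what for the climb? For the ends the calculation gives a reaction energy in electronic energy between the minima at the two ends of the path at ωB97M-V/def2-TZVP//B3LYP-D3(BJ)/def2-SVP in the gas phase that comes to -25.6 kcal/mol. For the climb it gives a barrier in electronic energy above the minimum at the reactant end of the path at ωB97M-V/def2-TZVP//B3LYP-D3(BJ)/def2-SVP in the gas phase that comes to 34.4 kcal/mol. In the comparison, set against B3LYP-D3(BJ)/def2-SVP, ωB97M-V/def2-TZVP//B3LYP-D3(BJ)/def2-SVP raises the barrier, counted from the minimum at the reactant end of the path, by 3.0 kcal/mol, both in electronic energy in the gas phase.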